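In `N=[C:5]=[CH2:6].[H]/N=C(\C)[CH:9](C)[NH2:8]>>[H]/N=[CH:5]/[CH3:6].[H]/N=C(C)/[C:9](C)=[N:8]\[H]`, the bonds to be made are C5-H9 and C6-H8, and the bonds to be broken are C9-H9 and N8-H8. The bonds that change in this step: two carbon-hydrogen bonds form, a carbon-hydrogen bond breaks, a hydrogen-nitrogen bond breaks, a carbon-nitrogen single bond becomes a double bond and a carbon-carbon double bond becomes a single bond; the members of its class, steps that start from two molecules, drawn from a public data set and recomputed here, share this pattern. Membership goes by the changing bonds and by which of them share an atom, not by what else the molecules bear; the largest member has 10 non-hydrogen atoms.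

The ketenimine `[CH2:6]=[C:5]=N` is a chain of three heavy atoms: C5 stands in the middle, with a double bond to a nitrogen that bears one hydrogen and a double bond to C6, a methylene end. The other reactant, `[H]/N=C(\C)[CH:9](C)[NH2:8]`, is built around C9, a saturated carbon bearing H9, a methyl group, the amino nitrogen N8 and an imine carbon. That imine carbon carries a methyl group of its own and a double bond to a nitrogen with one hydrogen. N8 bears H8 and another hydrogen. H9 and H8 stand on the bonded atoms C9 and N8, and their new partners C5 and C6 are bonded to each other. In the same step, C9-N8 rises to a double bond and C6-C5 drops to a single bond. At the saddle point the reacting atoms C5, H9, C9, N8, H8 and C6 form a ring of six atoms. The new molecules are `[H]/N=[CH:5]/[CH3:6]`, in which C5 bears the former H9 and C6 is a methyl carbon, and `[H]/[N:8]=[C:9](C)\C(C)=N\[H]`, a diimine in which C9 and N8 form a new imine group and N8 bears a single hydrogen.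

Measured from the separated molecules, the two barriers share one level, B3LYP-D3(BJ)/def2-SVP, which also gave geometries and harmonic frequencies; each gas counts as ideal, 1 atm, 298.15 K; in this class two molecules meet at the saddle point. A free energy of activation holds more than the electronic barrier: the changes in zero-point energy and thermal enthalpy, and the entropy change times minus the temperature. In electronic energy the barrier is 36.7 kcal/mol, in free energy 45.7 kcal/mol: this step's correction comes to +9.0 kcal/mol. Two molecules become one unit at the saddle point, so free motion turns into vibration: the entropy term alone comes to +13.0 kcal/mol. In the 51 steps counted for this class the median correction is +8.4 kcal/mol, four in five from +7.5 kcal/mol to +9.2 kcal/mol; this step's correction lies inside that range. Adding 8.4 kcal/mol to the electronic barrier of each of these steps gave the one in free energy to within 0.9 kcal/mol in at least four cases in five: the margin to keep. This step's own sum, 45.1 kcal/mol, misses the computed 45.7 kcal/mol by 0.6 kcal/mol: inside the margin. This step's electronic barrier is better taken from ωB97M-V/def2-TZVP, which on the same geometries gives 48.3 kcal/mol.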